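In the step `CC[S@@:7](=O)[O:1][CH2:3][C:9]#[C:6]C1CC1>>CC[S@@:7](=O)(=[O:1])[C:6](C1CC1)=[C:9]=[CH2:3]`, C6-S7 forms. In the same step, C3-O1 breaks.

The step drawn here, read from left to right, is a [2,3] rearrangement of a propargyl sulfinate to an allenyl sulfone.

What is the molecule on the left? It is an ester of a sulfinic acid. S7 carries an ethyl group and a doubly bonded oxygen, and a single bond joins it to O1. O1 is joined to C3, a methylene carbon, and C3 to C9. C9 and C6 share a triple bond, and C6 bears a cyclopropyl ring.

What is the molecule on the right? It is a sulfone. S7 carries the ethyl group, two doubly bonded oxygens, one of them O1, and the new bond to C6. C6 bears the cyclopropyl ring and a double bond to C9, and C9 has a second double bond, to C3. These three carbons form an allene, with C3 as its methylene end.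

What differs in the other bonds between the reacting atoms? O1-S7 rises to a double bond, and so does C9-C3. C6-C9 is triple on the left and double on the right.

Which atoms make up the transition state's ring? S7, O1, C3, C9 and C6 form a ring of five atoms.

The energies are electronic, in the gas phase; each reaction energy is taken between the reactant and the product, each at its lowest located minimum; both levels are run on one set of geometries, from B3LYP-D3(BJ)/def2-SVP.

For this step the calculation gives a reaction energy of 3.4 kcal/mol at B3LYP/def2-SVP and of 0.2 kcal/mol at B3LYP-D3(BJ)/def2-SVP: the reaction energy shifts by -3.2 kcal/mol.

For this class (78 counted steps), the median shift is -2.6 kcal/mol, with eight of ten between -4.3 kcal/mol and -0.1 kcal/mol; among those counted, this step lies inside that span.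

On a further step of the class, take 2.6 kcal/mol off the value at B3LYP/def2-SVP, and the result estimates its reaction energy at B3LYP-D3(BJ)/def2-SVP; the margin is 2.5 kcal/mol, as far as that span reaches from the median; that margin is on the change of level alone.

This step by the rule: 3.4 kcal/mol less 2.6 kcal/mol comes to 0.8 kcal/mol; the calculation at B3LYP-D3(BJ)/def2-SVP has 0.2 kcal/mol; the difference, 0.6 kcal/mol, is inside the margin. A basis as small as def2-SVP describes oxidised sulfur poorly. With the geometries unchanged, a better level, ωB97M-V/def2-TZVP, gives this step a reaction energy of -12.5 kcal/mol. In electronic energy the step is therefore downhill, not uphill.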